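Question: for the cycloaddition `C/[N+:5]([CH2-:3])=[CH:1]\C#N.CO/[CH:9]=[CH:6]/C>>CO[C@H:9]1[CH2:3][N:5](C)[C@H:1](C#N)[C@@H:6]1C`, follow the path from the reactant end to the product end and say where the transition state lies, how high it is, and in what order the new bonds are made.

Start with what the drawn structures show. The first partner, `C/[N+:5]([CH2-:3])=[CH:1]\C#N`, has a positively charged nitrogen N5 in the middle. N5 carries a methyl group and is flanked by two carbons. One of them, C3, is a methylene end drawn with the negative charge. The other, C1, is drawn with a double bond to N5 and bears a hydrogen and the cyano group. The second partner, `CO/[CH:9]=[CH:6]/C`, is an alkene. Its carbon C9 bears the methoxy group and its carbon C6 bears a methyl group.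

The product `CO[C@H:9]1[CH2:3][N:5](C)[C@H:1](C#N)[C@@H:6]1C` is a saturated five-membered ring made of one nitrogen and four carbons. Reading round it gives the list of changes. C1-C6 forms, which joins the carbon with the cyano group to the carbon with the methyl group. C3-C9 forms, which joins the methylene end to the carbon with the methoxy group. C6-C9 and C1-N5 each drop to a single bond. The formal charges on N5 and C3 are gone in the product. The calculated transition state has the endo shape. Endo and exo go by the alkene's methyl group here, and not by its ether group.

Three things are open. Where on the path does the transition state lie? How high is it? Do the two new bonds change one after the other or side by side?

Two conventions are needed to follow the path. For the bonds, bond orders are Wiberg bond orders in the IAO basis and charges are IAO charges. For the energies, unless something else is named, an energy here is an electronic energy at B3LYP-D3(BJ)/def2-SVP in the gas phase, and a barrier is counted from the complex of the two partners.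

The thing to look at on the reactant side of the summit is the pair of gaps between the two molecules, one at the end with the cyano group and one at the methylene end. In the calculation, at 23% of the stretch of the path in which the bonds change the electronic energy at B3LYP-D3(BJ)/def2-SVP in the gas phase is 7.1 kcal/mol above the complex of the two partners, with C1-C6 at 2.50 Å (bond order 0.16), C3-C9 at 2.50 Å (0.18).

Next comes the summit itself. On its place, the transition state comes at 37% of the stretch of the path in which the bonds change. For the height, the optimised saddle point shows a barrier of 8.5 kcal/mol in electronic energy above the complex of the two partners at B3LYP-D3(BJ)/def2-SVP in the gas phase. A single-point energy on the same geometry yields a barrier of 10.3 kcal/mol in electronic energy above the complex of the two partners at ωB97M-V/def2-TZVP//B3LYP-D3(BJ)/def2-SVP in the gas phase.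

Beyond the summit the same two contacts are the ones to watch, now with the question of how much bond each of them holds and where the energy stands relative to the starting complex. On the product side, at 73% of the stretch of the path in which the bonds change the electronic energy at B3LYP-D3(BJ)/def2-SVP in the gas phase is 8.8 kcal/mol below the complex of the two partners, with C1-C6 at 1.98 Å (bond order 0.71), C3-C9 at 1.94 Å (0.76).

What remains is the question of order between the two ends of the first partner. One new bond starts at a carbon with a cyano group and ends at a carbon with a methyl group. Its counterpart starts at an unsubstituted methylene end and finishes at a carbon with a methoxy group. Does this difference in substitution show up as a sequence? According to the computed bond orders, along the path C3-C9 and C1-C6 change together.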